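In the step `C[C:2]([CH3:7])=[CH:9][C-:8](C)[N+:6]#[C:1]C1OCCO1>>C[C:2](=[CH2:7])/[CH:9]=[C:8](C)\[N:6]=[CH:1]\C1OCCO1`, where between the two ends does the transition state lie, and how high is the barrier? The step drawn here, read from left to right, is a [1,6] shift of hydrogen from a methyl group, cis to the dipole on the far carbon of the vinyl group, to the nitrile carbon of a C-vinyl nitrile ylide, giving a 2-azatriene.

The answer starts from the drawn structures. C7 is a methyl carbon on C2, and C2 is double-bonded to C9. C9 is joined to C8, which bears a methyl group and the formal negative charge. C8 is bonded to N6, the formally positive nitrogen, and N6 is triple-bonded to C1, which carries a ring holding two oxygen atoms. One bond forms, H7-C1, and one breaks, H7-C7. Along the chain, C7-C2 rises to a double bond, C2-C9 drops to a single bond, C9-C8 rises to a double bond and N6-C1 drops to a double bond. The drawn product carries no formal charges.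

Three questions are open. Does the hydrogen reach C1 through one saddle point, or does an intermediate stand on the way? Which of the two bonds to H7 has come further at the transition state? Does H7 change its charge in transit?

On the first question, the path has a single stage. The optimised saddle point has lengths of 1.38 Å for H7-C1 and 1.32 Å for H7-C7 at the transition state, set against H7-C7 measuring 1.11 Å at the reactant end of the path and H7-C1 measuring 1.11 Å at the product end of the path.

For the second question, a word on terms: by bond order is meant the Wiberg bond order in the IAO basis, by charge the IAO charge, at B3LYP-D3(BJ)/def2-SVP. H7-C1 has covered 45% of the way to its product bond order at the transition state, and H7-C7 has covered 46% of the way to its product bond order. H7-C7 and H7-C1 are about equally far along at the transition state, and the transition state is central. What of the chain between the two ends? The same structure has a bond order of 1.25 for C7-C2 at the transition state and a bond order of 1.27 for C9-C8, beside a bond order of 1.52 for C2-C9.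

For the third question, the calculation has H7 with a charge of 0.14 e at the reactant end of the path and H7 with a charge of 0.14 e at the transition state.

That leaves the height of the climb. The setting, unless another is named: electronic energy, ωB97M-V/def2-TZVP//B3LYP-D3(BJ)/def2-SVP, the gas phase, with a barrier measured from the minimum at the reactant end of the path. For this saddle point the calculation gives a barrier that comes to 14.6 kcal/mol above the minimum at the reactant end of the path, in electronic energy at ωB97M-V/def2-TZVP//B3LYP-D3(BJ)/def2-SVP in the gas phase. Where does the step end? The two ends stand apart by a reaction energy of -22.7 kcal/mol between the minima at the two ends of the path, in electronic energy at ωB97M-V/def2-TZVP//B3LYP-D3(BJ)/def2-SVP in the gas phase.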